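`C/[N:1]=[CH:7]/[O:9][CH:8]=O>>C[N:1]([CH:7]=[O:9])[CH:8]=O`

`C/[N:1]=[CH:7]/[O:9][C:8](=O)C1OCCO1>>C[N:1]([CH:7]=[O:9])[C:8](=O)C1OCCO1`

Read from left to right, both reactions drawn here are of one class: each is a Mumm rearrangement.

Same skeleton in both: a methyl group on N1, N1 double-bonded to C7, C7 carrying one hydrogen and singly bonded to O9, and O9 singly bonded to the carbonyl carbon C8. The bond changes are shared as well: N1-C8 forms and O9-C8 breaks. C7-O9 rises to a double bond, and C7-N1 drops to a single bond. Read across the arrow, the C8 carbonyl unit is attached through O9 on the left and through N1 on the right, with its own carbon-oxygen double bond drawn alike on both sides. Each product has N1 carrying three carbons: the methyl carbon, C7, now a formyl carbon with O9 as its carbonyl oxygen, and C8.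

The one change between the two is the group on C8. In the hydrogen member that group is a plain hydrogen, and the product has two formyl groups on N1. In the 1,3-dioxolan-2-yl member it is a five-membered ring of three carbons and two oxygens, bonded through the carbon that lies between the two oxygens. Note for later: the group stands directly on C8, an atom that gains one bond and loses another. No ring bond changes as drawn.

Either member's barrier starts from the reactant at its lowest located minimum; no lower barrier is named where the two lie within 1.0 kcal/mol; the level B3LYP-D3(BJ)/def2-SVP and the gas phase apply to every barrier here; no structure is optimised anew for the other kind of energy: geometries and harmonic frequencies are those of B3LYP-D3(BJ)/def2-SVP; a free energy here means 298.15 K and an ideal gas at 1 atm for every molecule. In electronic energy one finds a barrier of 22.8 kcal/mol for the hydrogen member and of 17.0 kcal/mol for the 1,3-dioxolan-2-yl member, a gap of 5.8 kcal/mol with the 1,3-dioxolan-2-yl member as the lower. The barriers in free energy are 22.7 kcal/mol for the hydrogen member and 17.5 kcal/mol for the 1,3-dioxolan-2-yl member; between the two lies a gap of 5.2 kcal/mol, the 1,3-dioxolan-2-yl member being the lower. The hydrogen member's barrier moves by -0.1 kcal/mol from electronic energy to free energy, the 1,3-dioxolan-2-yl member's by +0.5 kcal/mol; the gap between the two, counted as the 1,3-dioxolan-2-yl member's barrier less the hydrogen member's, changes from -5.8 kcal/mol to -5.2 kcal/mol, by 0.6 kcal/mol. With 141 pairs of 117 reactions of this class counted, a gap moves by 0.3 kcal/mol in the median where a barrier moves by 0.3 kcal/mol (sizes alone), and by 0.6 kcal/mol or less in eight pairs of ten; the order that is called in electronic energy, in 74 pairs, stands in free energy in 69, is turned round in none and is too close to call in 5; this pair is one of those counted. When a further pair of the class is taken up, the gap in free energy is usually found within 0.6 kcal/mol of the gap in electronic energy; a single barrier moves no further here than a gap: 0.3 kcal/mol in the median against 0.3 kcal/mol; the 0.6 kcal/mol comes from the spread of the gaps' moves and says nothing of the error of the harmonic treatment. This pair's own move of the gap, 0.6 kcal/mol, lies within the 0.6 kcal/mol that covers eight cases of ten; the 1,3-dioxolan-2-yl member has the lower barrier in electronic energy and in free energy alike: the order holds.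

How often such an estimate holds was counted on some computed cases of the class; for further cases it may hold less often.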